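`CO[C:4]1=[CH:6][C@H:1]2[C:2](=O)[O:9][C@@H:8]1[C:5](C)=[C:11]2Br`

C1-C2 and C8-O9 are the two bonds that have to break in `CO[C:4]1=[CH:6][C@H:1]2[C:2](=O)[O:9][C@@H:8]1[C:5](C)=[C:11]2Br>>CO[c:4]1[cH:6][cH:1][c:11](Br)[c:5](C)[cH:8]1.O=[C:2]=[O:9]`, and no new bond is drawn between atoms that start apart. The step drawn here, read from left to right, is a retro-Diels-Alder loss of carbon dioxide from the bicyclic adduct of a 2-pyrone and an alkyne. In `CO[C:4]1=[CH:6][C@H:1]2[C:2](=O)[O:9][C@@H:8]1[C:5](C)=[C:11]2Br`, C1 and C8 are the bridgeheads, each carrying one hydrogen, and three bridges of two atoms each join them. One bridge runs from C6 to C4, a double bond with a methoxy group on C4. The second runs from C11 to C5, a double bond with bromine on C11 and a methyl group on C5. The third is the cyclic ester: C2, which bears the carbonyl oxygen, is attached to C1, and O9 is attached to C8. That third bridge leaves as `O=[C:2]=[O:9]`, in which O9-C2 rises to a double bond. The six carbons C1, C6, C4, C8, C5 and C11 make up the benzene ring of `CO[c:4]1[cH:6][cH:1][c:11](Br)[c:5](C)[cH:8]1`. C1-C6, C1-C11, C4-C8 and C8-C5, drawn single in the reactant, gain double-bond character in that ring. C6-C4 and C11-C5 lose double-bond character in the same ring. The structures are the gas-phase ones throughout, and a solvent model is laid on them in single-point calculations; a barrier is counted from the reactant at its lowest located minimum; the level is B3LYP-D3(BJ)/def2-SVP throughout, and the kind of energy is electronic. This step's barrier is 17.9 kcal/mol in the gas phase and 16.4 kcal/mol in a conductor-like polarizable continuum model of acetonitrile: a change of -1.5 kcal/mol. In the class as counted, 367 steps, the shift of the barrier has -1.0 kcal/mol as its median and -1.8 kcal/mol to -0.2 kcal/mol as the span of eight in ten; this step belongs to those counted and lies within that span. Should a further step of the class come up, the estimate of the barrier in the conductor-like model of acetonitrile is the value in the gas phase less 1.0 kcal/mol; the margin that goes with the estimate is 0.8 kcal/mol, the span's greatest distance from the median; that margin is on the change of medium alone; the margin of this class is larger than half of its median shift (0.8 kcal/mol against 1.0 kcal/mol): in eight of ten counted steps the barrier shifts the same way, by -1.8 kcal/mol at one end and -0.2 kcal/mol at the other. This step's barrier by the rule is 17.9 kcal/mol less 1.0 kcal/mol, which is 16.9 kcal/mol, beside 16.4 kcal/mol computed in the conductor-like model of acetonitrile; the two lie 0.5 kcal/mol apart, inside the margin; without the 1.0 kcal/mol of the rule the gap is 1.5 kcal/mol.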